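`FC(F)(F)[C:8]#[CH:3].C[S:4][OH:1]`

The trifluoromethyl group sits on C8, the internal carbon of the triple bond, and the other alkyne carbon, C3, carries one hydrogen. In the other molecule a methyl group sits on S4, S4 is joined to O1, and O1 carries H1. The two molecules react as drawn in `FC(F)(F)[C:8]#[CH:3].C[S:4][OH:1]>>C[S@@:4](/[CH:3]=[CH:8]/C(F)(F)F)=[O:1]`. Three bonds are drawn as changing: C3-S4 forms, C8-H1 forms and O1-H1 breaks. As drawn, from left to right, this step is a syn addition of a sulfenic acid to an alkyne over five centres, giving the vinyl sulfoxide.

What might one foresee from these structures alone? The forecaster reasoned that the trifluoromethyl group should polarise the triple bond and lower the barrier against an unactivated alkyne. It reasoned that the cost of starting to break O1-H1 should still weigh on the climb. The forecaster expected a path in two stages: S4 bonding to C3 first, delivery of H1 to C8 second. The forecaster reasoned that O1-H1 must stretch before C8-H1 gains strength, so that O1-H1 should change earlier than C8-H1. The forecaster judged that the transition state should sit near the middle of the path, resembling neither the reactants nor the product.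

What do the calculated numbers rest on? Barriers are counted from the complex of the two partners; unless something else is named they are given in electronic energy, in the gas phase, at B3LYP-D3(BJ)/def2-SVP. Charges are IAO charges and bond orders are Wiberg bond orders in the IAO basis.

With those terms fixed, the atoms to watch are C8, H1, C3 and S4, and 1% into the stretch of the path in which the bonds change, the electronic energy at B3LYP-D3(BJ)/def2-SVP in the gas phase stands at 4.4 kcal/mol above the complex of the two partners; C8-H1 is 2.06 Å long (bond order 0.05), C3-S4 is 2.87 Å long (0.09), O1-H1 is 0.98 Å long (0.82).

Where does the transition state lie? The transition state comes at 49% of the stretch of the path in which the bonds change. The blind forecast that the transition state would be central does not hold: judged by how far the bond changes have come at the transition state, 32% on average (under 40% early, over 60% late), the transition state is early; the per cent of the stretch says where it lies on the way, which is another measure.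

How high is the climb to that saddle point? The calculation gives a 12.8 kcal/mol barrier in electronic energy above the complex of the two partners at ωB97M-V/def2-TZVP//B3LYP-D3(BJ)/def2-SVP in the gas phase. The path's own energies give a 10.0 kcal/mol barrier in electronic energy above the complex of the two partners at B3LYP-D3(BJ)/def2-SVP in the gas phase. The blind forecast of 23.0 kcal/mol for the barrier in electronic energy above the complex of the two partners at B3LYP-D3(BJ)/def2-SVP in the gas phase lies 13.0 kcal/mol over the calculated value.

Do the bonds change together or one after the other? The blind forecast that the path would run in two stages does not hold: along the path the bonds change in one stage. Within the transfer of H1, the forecast that O1-H1 would change before C8-H1 along the path does not hold: along the path O1-H1 and C8-H1 change together. At the transition state, O1-H1 and C8-H1 are about equally far along. For the bond at S4, C3-S4 is further along than O1-H1 at the transition state. C8-H1 reaches half of its change at 56% of the stretch of the path in which the bonds change, and O1-H1 reaches half of its change at 56% of that stretch. The bond to sulfur has its own mark: C3-S4 reaches half of its change at 51% of that stretch.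

Where do C8-H1, C3-S4 and O1-H1 stand further on? 97% into the stretch of the path in which the bonds change, the electronic energy at B3LYP-D3(BJ)/def2-SVP in the gas phase stands at 17.4 kcal/mol below the complex of the two partners; C8-H1 is 1.10 Å long (bond order 0.85), C3-S4 is 1.88 Å long (0.82), O1-H1 is 1.91 Å long (0.06). At 97% of that stretch the path is not yet at its end: the energy there lies 8.2 kcal/mol above the minimum at the product end of the path. The path has a reaction energy of -25.6 kcal/mol in electronic energy between the minima at the two ends of the path at B3LYP-D3(BJ)/def2-SVP in the gas phase. A basis as small as def2-SVP describes oxidised sulfur poorly. On the same geometries the more reliable ωB97M-V/def2-TZVP gives this step a reaction energy of -33.8 kcal/mol.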